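Which bonds must be made and broken in `O=C(O)c1[c:8]c(n(Cc2ccc(cc2)F)n1)N(C(=O)CCc1ccc(C)cc1)C[CH:9]=[CH2:3]>>c1c(C)ccc(CCC(N2C[C@@H:9]([CH2:3])[c:8]3c(nn(c23)Cc2ccc(F)cc2)C(=O)O)=O)c1`? C9-C8 forms and C3-C9 falls to a single bond; nothing is drawn as broken. In kind, the step is a five-membered ring closure by an aryl radical onto an allyl group. Before believing any number, a careful reader checks what the drawing really says. C8 is the radical carbon of the ring with two adjacent nitrogens, and it carries no substituent. One neighbour of C8 bears the carboxylic acid group, and the other bears the amide nitrogen. That nitrogen also holds the allyl group, in which a methylene group links it to C9, and C3 is the terminal alkene carbon. In the product, C9 carries C3 as a methylene radical, and the new ring runs through C8, C9, the methylene carbon, the amide nitrogen and the ring carbon beside C8.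

A drawing gives neither lengths nor energies, so two questions stay open. How far apart are C9 and C8 at the transition state? How long is C3-C9 there? The computation yields C9-C8 measuring 2.28 Å at the saddle, with a C3-C9 distance of 1.35 Å at the transition state. The comparison for the second bond is C3-C9 measuring 1.32 Å at the start of the path. The finished ring has C9-C8 measuring 1.51 Å in the path's last minimum, with C3-C9 at 1.48 Å at the product end.

How large is the barrier, and where does the step finish? For the energies, counting starts at the minimum at the start of the path, in gas-phase free energy (Grimme's treatment of low modes, 1 atm and 298 K). A neural network potential named OrbMol v2 supplied both geometries and energies. This step has a 5.6 kcal/mol barrier. Its balance is a reaction energy of -33.7 kcal/mol, between the path's two minima. The barrier belongs to one starting conformer. The potential stands in for ωB97M-V in def2-TZVPD.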